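What does this step between a nitrone and an aldehyde do to the bonds of its reacting atoms? The groups at those atoms stand in the drawing: `C=C/[CH:4]=[N+:9](/C)[O-:2].CC(C)(Br)[CH:8]=[O:1]>>C=C[C@@H:4]1[N:9](C)[O:2][C@H:8](C(C)(C)Br)[O:1]1`. As drawn, from left to right, this step is a 1,3-dipolar cycloaddition of a nitrone to a carbonyl group. The left side holds two molecules. In the nitrone, C4 carries a vinyl group and one hydrogen and is double-bonded to N9; N9 also carries a methyl group and O2, with a formal positive charge on N9 and a formal negative charge on O2. In the aldehyde, C8 carries one hydrogen, is double-bonded to O1, and is joined to a carbon that bears a bromine atom and two methyl groups. The right side holds one neutral molecule, built on a five-membered ring of two oxygen atoms, one nitrogen atom and two carbon atoms. Two bonds form: C4-O1 and O2-C8. C4-N9 drops to a single bond, and O1-C8 drops to a single bond. The formal charges on N9 and O2 are gone in the product. C4 and C8 are stereocentres in the product, and the drawing fixes the configuration of each. All energies are electronic energies in the gas phase; one set of geometries, optimised at B3LYP-D3(BJ)/def2-SVP, serves both levels; reaction energies are differences between the separate, relaxed molecules of the two sides. For this step the calculation gives a reaction energy of -12.1 kcal/mol at B3LYP-D3(BJ)/def2-SVP and of -19.5 kcal/mol at ωB97M-V/def2-TZVP; that is a shift of -7.4 kcal/mol. Among the 36 steps counted for this class, the median shift is -4.2 kcal/mol and eight of ten fall between -6.9 kcal/mol and -3.0 kcal/mol; among those counted, this step lies under that span. For a further step of this class, its reaction energy at B3LYP-D3(BJ)/def2-SVP less 4.2 kcal/mol stands for the one at ωB97M-V/def2-TZVP, with a margin of 2.7 kcal/mol, as far as that span reaches from the median; that margin is on the change of level alone. Applied to this step, the rule turns -12.1 kcal/mol into -16.3 kcal/mol (less 4.2 kcal/mol), where ωB97M-V/def2-TZVP gives -19.5 kcal/mol, 3.2 kcal/mol away, outside the margin.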